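`CO[C:8](=[O:9])[CH2:7][Si:1](C)(C)C`

Note to self, silyl transfer in an ester. Look at the groups first. Si1 carries three methyl groups, and its fourth bond goes to the methylene carbon C7. C7 has two hydrogens and is joined to C8, the carbonyl carbon of a methyl ester. C8 holds the carbonyl oxygen O9 by a double bond and the methoxy group by a single bond. Walking along the chain from silicon gives Si1, C7, C8, O9, so the silicon and the carbonyl oxygen stand three bonds apart in the drawing.

The step as drawn is `CO[C:8](=[O:9])[CH2:7][Si:1](C)(C)C>>CO[C:8]([O:9][Si:1](C)(C)C)=[CH2:7]`. One molecule goes in and one comes out, with the same atoms and no formal charge on either side. On the left silicon is bonded to C7; on the right it is bonded to O9. The trimethylsilyl group has changed its attachment from carbon to oxygen. So one bond forms and one breaks: Si1-O9 forms, Si1-C7 breaks. Two further bonds change order: C7-C8 rises to a double bond and C8-O9 drops to a single bond. The drawn product therefore has a terminal methylene group, C7, double-bonded to C8, and C8 bears two oxygens, the methoxy oxygen and O9, with O9 carrying the silyl group. No hydrogen moves: C7 has its two hydrogens on both sides of the arrow. The methoxy group stays on C8 and the three methyl groups stay on Si1.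

So what does it cost to take Si1 from C7 across to O9?

No structure was relaxed in a solvent: each number there rests on single points at the gas-phase geometries and is set against the gas phase; energies are electronic, at B3LYP-D3(BJ)/def2-SVP, the barrier counted from the minimum at the reactant end of the path; 0.5 kcal/mol or less counts as about the same. For this silyl transfer the calculation finds a barrier of 40.7 kcal/mol in the gas phase. With the conductor-like model, acetonitrile raises the barrier by 1.4 kcal/mol; toluene raises it by 0.7 kcal/mol. With SMD, acetonitrile raises the barrier by 1.0 kcal/mol; toluene raises it by 0.7 kcal/mol. For each solvent the two continuum models, the conductor-like one and SMD, give barriers within 0.5 kcal/mol of each other. Charges are IAO charges. The labelled atoms are Si1, the silicon of the trimethylsilyl group, C7, the methylene carbon, C8, the ester carbon, and O9, the carbonyl oxygen of the reactant as drawn; at them Si1-O9 forms, Si1-C7 breaks, C7-C8 rises to a double bond and C8-O9 drops to a single bond. Signs aside, the labelled atoms bear 0.12 e more charge at the transition state than at the reactant end of the path. Take 100 steps computed alike whose labelled atoms bear over 0.10 e more charge, signs aside, at the transition state: acetonitrile in the conductor-like model lowers the barrier in 64 of them, leaves it about the same in 21 and raises it in 15; this step is among the 15 with the higher barrier; in SMD acetonitrile raises this step's barrier.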